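`C[Si](C)(C)C[N:7]=[N+:6]=[N-:3].FC[C:8]#[CH:1]>>C[Si](C)(C)C[n:7]1[n:6][n:3][cH:1][c:8]1CF`

`C=C[N:7]=[N+:6]=[N-:3].FC[C:8]#[CH:1]>>C=C[n:7]1[n:6][n:3][cH:1][c:8]1CF`

As drawn, from left to right, either reaction is a 1,3-dipolar cycloaddition of an azide to an alkyne.

One swap separates the two structures: the group on N7. The (trimethylsilyl)methyl member has a methylene carbon on N7, and that carbon carries a silicon with three methyl groups. The vinyl member has a carbon-carbon double bond on N7, attached through one of its alkene carbons. Either way, the group sits directly on a reacting atom: N7 gains a bond. The rest of the drawing is identical. Each azide is a chain N7, N6, N3, with a formal plus charge on N6 and a formal minus charge on N3. The partner is propargyl fluoride, a terminal alkyne: C1 carries the hydrogen, C8 carries the fluoromethyl group. Two bonds form in each member, N7-C8 and N3-C1, joining the end atoms of the azide to the two alkyne carbons. Nothing breaks as drawn: N7, N6 and N3 stay connected, and the triple bond C8-C1 drops to a double bond. Each product is a triazole, a five-membered ring of N7, N6, N3, C1 and C8 with no formal charges. C1 keeps its hydrogen, and the fluoromethyl group on C8 stands next to the varied group on N7.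

The energies at both levels rest on the geometries optimised at B3LYP-D3(BJ)/def2-SVP; all barriers here are electronic energies in the gas phase; either member's barrier starts from the separated molecules; at 1.0 kcal/mol or less a gap counts as too close to call.

For the (trimethylsilyl)methyl member the barrier at B3LYP-D3(BJ)/def2-SVP is 11.2 kcal/mol, for the vinyl member it is 12.7 kcal/mol; between the two lies a gap of 1.5 kcal/mol, the (trimethylsilyl)methyl member being the lower.

The barriers at B3LYP-D3(BJ)/def2-TZVP are 15.2 kcal/mol for the (trimethylsilyl)methyl member and 16.4 kcal/mol for the vinyl member, a gap of 1.2 kcal/mol with the (trimethylsilyl)methyl member as the lower.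

Between B3LYP-D3(BJ)/def2-SVP and B3LYP-D3(BJ)/def2-TZVP the two barriers move by +4.0 kcal/mol (the (trimethylsilyl)methyl member) and +3.7 kcal/mol (the vinyl member); the gap, the vinyl member's barrier less the (trimethylsilyl)methyl member's, goes from +1.5 kcal/mol to +1.2 kcal/mol: a move of 0.3 kcal/mol.

Over 510 counted pairs, made of 385 reactions of this class, a gap moves by 0.3 kcal/mol in the median where a barrier moves by 3.9 kcal/mol (sizes alone), and by 0.7 kcal/mol or less in eight pairs of ten; among the 267 pairs with a called gap at B3LYP-D3(BJ)/def2-SVP the order is the same at B3LYP-D3(BJ)/def2-TZVP for 217, the other way round for 1 and too close to call for 49; this pair is among those counted.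

For a further pair of this class, the gap at B3LYP-D3(BJ)/def2-SVP stands for the gap at B3LYP-D3(BJ)/def2-TZVP, give or take 0.7 kcal/mol in eight cases of ten; a single barrier is another matter: its median move, 3.9 kcal/mol, is at least twice the gap's, 0.3 kcal/mol; how true either level is lies outside these numbers.

With 0.3 kcal/mol, the move of this pair's gap lies within the allowance of 0.7 kcal/mol; the pair's order holds: the (trimethylsilyl)methyl member has the lower barrier at B3LYP-D3(BJ)/def2-SVP and at B3LYP-D3(BJ)/def2-TZVP.

How often such an estimate holds was counted on some computed cases of the class; for further cases it may hold less often.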